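`COc1cccc([C:2](=[O:9])/[CH:5]=[CH:4]\[O:6][C:1](C)=O)c1>>COc1cccc(/[C:2]([O:9][C:1](C)=O)=[CH:5]/[CH:4]=[O:6])c1`

`C[C:1](=O)[O:6]/[CH:4]=[CH:5]\[C:2](c1ccccn1)=[O:9]>>C[C:1](=O)[O:9]/[C:2](c1ccccn1)=[CH:5]\[CH:4]=[O:6]`

Each of the two reactions drawn here, read from left to right, is a 1,5-shift of an acyl group between the two oxygens of an enol ester of a 1,3-dicarbonyl compound.

What stays the same in both is the working part of the molecule. In the 3-methoxyphenyl member and the 2-pyridyl member alike, a three-carbon chain runs C2, C5, C4. C2 is a ketone carbon with its oxygen O9, and C5 and C4 are joined by a carbon-carbon double bond. C4 carries O6, which is tied as an ester to an acetyl group through the carbonyl carbon C1. Each molecule is an acetate on an enol oxygen at one end of the chain, with a ketone oxygen at the other end.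

The acetyl group changes oxygens: O9-C1 forms and O6-C1 breaks. Along the chain, C2-C5 rises to a double bond and C4-O6 rises to a double bond. O9-C2 drops to a single bond and C5-C4 drops to a single bond.

The one group that is changed is the ring on C2. The 3-methoxyphenyl member has a benzene ring bonded to C2, with a methoxy group on the ring carbon next but one to the bonded carbon. The 2-pyridyl member has a pyridine ring bonded to C2 through the ring carbon next to the nitrogen. This group sits next to a reacting atom: C2 is bonded to O9, the oxygen that receives the acetyl group.

Each product is a new enol acetate, with the acetyl group on O9 and the ring still on C2, and C4 with O6 is now an aldehyde.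

No lower barrier is named where the two lie within 1.0 kcal/mol; a barrier means, for both members, the height above the reactant at its lowest located minimum; the level and the medium stay the same throughout: B3LYP-D3(BJ)/def2-SVP, in the gas phase; the geometries come from B3LYP-D3(BJ)/def2-SVP for both kinds of energy, the harmonic frequencies from the same level; a zero-point-corrected energy holds the electronic energy and the zero-point energy of the harmonic vibrations. In electronic energy the calculation gives 13.2 kcal/mol for the 3-methoxyphenyl member and 14.4 kcal/mol for the 2-pyridyl member, a gap of 1.2 kcal/mol with the 3-methoxyphenyl member as the lower. In the zero-point-corrected energy one finds a barrier of 12.7 kcal/mol for the 3-methoxyphenyl member and of 13.8 kcal/mol for the 2-pyridyl member; the gap is 1.1 kcal/mol, and the lower barrier is the 3-methoxyphenyl member's. With the change of the kind of energy the 3-methoxyphenyl member's barrier moves by -0.5 kcal/mol and the 2-pyridyl member's by -0.6 kcal/mol; taken as the 2-pyridyl member's barrier less the 3-methoxyphenyl member's, the gap is +1.2 kcal/mol in electronic energy and +1.1 kcal/mol in the zero-point-corrected energy, a move of 0.1 kcal/mol. Over 311 counted pairs, made of 235 reactions of this class, the sizes of the moves have these medians: 0.6 kcal/mol for a barrier, 0.2 kcal/mol for a gap; for eight of ten gaps the move is 0.3 kcal/mol or less; counted over the 175 pairs whose gap is called in electronic energy: the same order in the zero-point-corrected energy in 168, the other order in none, too close to call in 7; this pair is among those counted. Should a further pair of this class come up, the gap in the zero-point-corrected energy is estimated as the gap in electronic energy, plus or minus 0.3 kcal/mol in eight cases of ten; the barriers themselves move at least twice as far: 0.6 kcal/mol in the median against 0.2 kcal/mol; these numbers leave aside how near the harmonic treatment comes to the truth. The gap of this pair moves by 0.1 kcal/mol, which lies within the 0.3 kcal/mol of eight in ten; the 3-methoxyphenyl member has the lower barrier in electronic energy and in the zero-point-corrected energy alike: the order holds.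

How often such an estimate holds was counted on some computed cases of the class; for further cases it may hold less often.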